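`CC(=O)c1ccc[c:7](-[c:6]2[n:8][o:9][c:5](=O)[o:3]2)c1`

A: Start with the reactant, which holds a five-membered ring. Its atoms are C6, N8, O9, C5 and O3. C6 sits between N8 and O3 and carries the aryl ring through C7. C5 sits between O9 and O3 and carries a carbonyl oxygen outside the ring. N8 and O9 are bonded to each other.

B: And the aryl ring itself?

A: An acetyl group stands on it, with one ring carbon between its point of attachment and C7. No bond of the acetyl group appears among those that change.

B: Then write out the step.

A: The step runs `CC(=O)c1ccc[c:7](-[c:6]2[n:8][o:9][c:5](=O)[o:3]2)c1>>CC(=O)c1ccc[c:7]([N:8]=[C:6]=[O:3])c1.O=[C:5]=[O:9]`. The step drawn here, read from left to right, is a loss of carbon dioxide from a dioxazolone to an isocyanate (the Lossen type).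

B: Which bonds have to change to get from left to right?

A: C7-N8 forms. C7-C6, N8-O9 and C5-O3 break, so one bond is new and three are lost. C6-O3 rises to a double bond, and O9-C5 rises to a double bond. On the right, N8 carries C7 and stays joined to C6, while C5 and O9 sit in the carbon dioxide with the carbonyl oxygen of C5.

B: So C7 trades C6 for N8, and C5 leaves with O9. Let us follow the path from the reactant end.

A: What follows is electronic energy at B3LYP-D3(BJ)/def2-SVP in the gas phase wherever nothing else is named, with each barrier counted from the minimum at the reactant end of the path. Also, by bond order is meant the Wiberg bond order in the IAO basis, by charge the IAO charge.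

B: Take the ring bonds C5-O3 and N8-O9. Where do they stand on the climb?

A: In the calculation, 24% into the stretch of the path in which the bonds change, the electronic energy at B3LYP-D3(BJ)/def2-SVP in the gas phase stands at 37.9 kcal/mol above the minimum at the reactant end of the path; C7-N8 is 2.27 Å long (bond order 0.06), C7-C6 is 1.51 Å long (0.92), N8-O9 is 1.75 Å long (0.62), C5-O3 is 1.95 Å long (0.37).

B: Where does the transition state lie?

A: The transition state comes at 36% of the stretch of the path in which the bonds change. Judged by how far the bond changes have come, the transition state is central.

B: How high is that saddle point?

A: In the calculation the path has a barrier in electronic energy above the minimum at the reactant end of the path at B3LYP-D3(BJ)/def2-SVP in the gas phase that comes to 42.3 kcal/mol. Right beside it stands a barrier in electronic energy above the minimum at the reactant end of the path at ωB97M-V/def2-TZVP//B3LYP-D3(BJ)/def2-SVP in the gas phase that comes to 45.0 kcal/mol.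

B: Do the bonds change together or one after the other?

A: Along the path the bonds change in one stage. Along the path N8-O9 changes before C7-N8, and along the path C5-O3 changes before C7-C6.

B: Now turn to C7. Where do C7-N8 and C7-C6 stand beyond the saddle point?

A: On the calculated path, 98% into the stretch of the path in which the bonds change, the electronic energy at B3LYP-D3(BJ)/def2-SVP in the gas phase stands at 15.7 kcal/mol below the minimum at the reactant end of the path; C7-N8 is 1.45 Å long (bond order 0.92), C7-C6 is 2.03 Å long (0.09), N8-O9 is 2.72 Å long (0.00), C5-O3 is 2.58 Å long (0.01). At 98% of that stretch the path is not yet at its end: the energy there lies 30.3 kcal/mol above the minimum at the product end of the path. The computed step has a -46.0 kcal/mol reaction energy in electronic energy between the minima at the two ends of the path at B3LYP-D3(BJ)/def2-SVP in the gas phase.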